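A: Start from `C[c:3]1o[c:8](N)[c:2](O)[c:1]1N`. It is a five-membered ring with one oxygen. C3 carries a methyl group and C8 an amino group, and both are bonded to the ring oxygen. C2 carries a hydroxyl group, C1 a second amino group.

B: And the product?

A: `C[C:3]12O[C:8]1(N)[C:2](O)=[C:1]2N`. A new bond C8-C3 forms across the ring, between the two carbons that flank the oxygen. As drawn, C8-C2 drops to a single bond, C3-C1 drops to a single bond, and C2-C1 rises to a double bond.

B: So the drawn product has two fused rings that share C8-C3. One holds the oxygen, the other holds C1 and C2. What about the saddle point?

A: There the reacting atoms C3 and C8 form a ring of three atoms with the bridging oxygen. The saddle point and the minima on both sides of it were optimised at B3LYP-D3(BJ)/def2-SVP; the other levels are single points on those geometries.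

B: Then my questions are these. How high is the climb? And how much does that height move when the level changes while the geometries stay?

A: The convention comes before any energy: unless something else is named, an energy here is an electronic energy at B3LYP-D3(BJ)/def2-SVP in the gas phase, and a barrier is counted from the minimum at the reactant end of the path.

B: Good. Give me the shifts, then the heights.

A: In the calculation, set against B3LYP-D3(BJ)/def2-SVP, M06-2X/def2-TZVP//B3LYP-D3(BJ)/def2-SVP moves the barrier, counted from the minimum at the reactant end of the path, by 0.1 kcal/mol, which counts as about the same, both in electronic energy in the gas phase.

B: And the next one?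

A: There, set against B3LYP-D3(BJ)/def2-SVP, ωB97M-V/def2-TZVP//B3LYP-D3(BJ)/def2-SVP moves the barrier, counted from the minimum at the reactant end of the path, by 0.6 kcal/mol, which counts as about the same, both in electronic energy in the gas phase.

B: Now the barriers themselves, in the same order of levels.

A: In full, on the geometries optimised at B3LYP-D3(BJ)/def2-SVP, the saddle point's and those of the minima on both sides, the barrier in electronic energy above the minimum at the reactant end of the path in the gas phase comes to 77.2 kcal/mol at B3LYP-D3(BJ)/def2-SVP, 77.3 kcal/mol at M06-2X/def2-TZVP and 76.6 kcal/mol at ωB97M-V/def2-TZVP.

B: What does the product end of the path cost?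

A: The geometry's own level yields a 57.7 kcal/mol reaction energy in electronic energy between the minima at the two ends of the path at B3LYP-D3(BJ)/def2-SVP in the gas phase.

B: And the single points?

A: One of them comes out with a 53.9 kcal/mol reaction energy in electronic energy between the minima at the two ends of the path at M06-2X/def2-TZVP//B3LYP-D3(BJ)/def2-SVP in the gas phase.

B: And the remaining one?

A: For it the calculation has a 52.3 kcal/mol reaction energy in electronic energy between the minima at the two ends of the path at ωB97M-V/def2-TZVP//B3LYP-D3(BJ)/def2-SVP in the gas phase.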